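How high is the barrier for `N#CC[N:4]=[N+:3]=[N-:7].CC(=O)C1=CC(=O)[CH:8]=[CH:6]C1=O>>CC(=O)C1=CC(=O)[C@@H:8]2[N:7]=[N:3][N:4](CC#N)[C@@H:6]2C1=O`, and what does its transition state look like?

The forecaster judged from the drawing that the C6-C8 double bond would be strongly electron-poor, since both carbons sit next to ring carbonyl groups. It reasoned that the acetyl group on the far side of the ring would pull further density out of the system. The cyanomethyl group on N4 was thought to make the azide somewhat less rich in electrons. The forecaster still assumed that the azide would act as the electron donor and the ring double bond as the acceptor. From that pairing the forecaster inferred a figure for the barrier, and it reasoned that the acetyl group should lower that figure a little.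

The forecaster then turned to the two distances. It mistook the terminal nitrogen N7 for the donor end, which in an azide is the substituted nitrogen. On that premise, N7's bond to C8 should be the more advanced one, and the substituted nitrogen N4 should trail in bonding to C6. The forecaster concluded that the N4-C6 distance should be the longer of the two. Both distances were expected to stay well short of their final values, with the carbons only partly pyramidalized. The forecaster expected a transition state central between reactants and product.

Now let us leave the forecast and take the calculation item by item, beginning with what the drawing settles.

As drawn, from left to right, this step is a 1,3-dipolar cycloaddition of an azide to an alkene.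

Partner A is `N#CC[N:4]=[N+:3]=[N-:7]`, which bears N3, N4 and N7, and partner B is `CC(=O)C1=CC(=O)[CH:8]=[CH:6]C1=O`, which bears C6 and C8.

Two bonds form, N4-C6 and N7-C8. C6-C8 and N3-N4 drop to single bonds, and the product carries a new five-membered ring made of C6, C8, N7, N3 and N4.

So what does the step cost, and what does it return? What follows is electronic energy with zero-point energy at ωB97M-V/def2-TZVP on geometries from B3LYP-D3(BJ)/def2-SVP in the gas phase, with each barrier counted from the separated molecules, wherever nothing else is named. Between the two sides of the equation stands a reaction energy of -21.0 kcal/mol at ωB97M-V/def2-TZVP//B3LYP-D3(BJ)/def2-SVP in the gas phase, in electronic energy with zero-point energy, between the separate, relaxed molecules of the two sides. The climb on the way there comes out as a 16.2 kcal/mol barrier at ωB97M-V/def2-TZVP//B3LYP-D3(BJ)/def2-SVP in the gas phase, in electronic energy with zero-point energy, above the separated molecules. The blind forecast of 15.0 kcal/mol for the barrier in electronic energy with zero-point energy above the separated molecules at ωB97M-V/def2-TZVP//B3LYP-D3(BJ)/def2-SVP in the gas phase was 1.2 kcal/mol too low, which counts as a hit.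

Next, look at the geometry of the saddle point, one new bond at a time. The optimised structure has N4-C6 measuring 2.02 Å at the transition state. The forecast of 2.30 Å for N4-C6 was 0.28 Å too long. Turning to the bond at the terminal nitrogen, the same structure has N7-C8 measuring 2.10 Å. The forecast of 2.10 Å for N7-C8 was exactly right, which counts as a hit. The guess that N4-C6 would be the longer distance did not hold. Beside those values stand N4-C6 measuring 1.48 Å at the product end of the path and N7-C8 measuring 1.51 Å.

Lengths alone leave one question open: how far has the bonding itself come? The charges are IAO charges and the bond orders are of Wiberg's kind, in the IAO basis, at B3LYP-D3(BJ)/def2-SVP. The saddle point carries an N4-C6 bond order of 0.40 at the transition state and an N7-C8 bond order of 0.39. Around the same five atoms stand an N4-N3 bond order of 1.40, a C6-C8 bond order of 1.38 and an N3-N7 bond order of 2.09. N4-C6 has covered 43% of the way to its product bond order, and N7-C8 has covered 41% of the way to its product bond order. On average the two forming bonds stand at 42% of their change in bond order. The blind forecast that the transition state would be central holds: the saddle point is central.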